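Reactant end of the path, every bond still as drawn: `C[Se@:2](=[O:7])[C@:8](C)(c1ccccc1)[CH3:1]>>C[Se:2][OH:7].C[C:8](c1ccccc1)=[CH2:1]`.

As drawn, from left to right, this step is a selenoxide syn elimination.

Start with what sits on the reacting atoms of `C[Se@:2](=[O:7])[C@:8](C)(c1ccccc1)[CH3:1]`. Se2 carries three things: a methyl group that stays on it on both sides of the arrow, the oxygen O7, drawn with a double bond, and C8. No formal charges are drawn anywhere. C8 has no hydrogen: its four neighbours are Se2, C1, a second methyl carbon and a carbon of the phenyl ring. That ring carbon has no hydrogen either. C1 is itself a methyl carbon, so the two methyl groups on C8 are drawn alike, and the labels single out one of them; one of its three hydrogens is called H1 here. The phenyl ring carries no labels, and none of its bonds stands among the changes. It stays on C8 from one end of the arrow to the other, and so does the second methyl group.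

Now the changes, atom by atom. H1 moves from carbon to oxygen: H1-C1 breaks and H1-O7 forms. C8-Se2 breaks, which takes the selenium unit off the carbon skeleton. C1-C8 rises to a double bond, and Se2-O7 drops to a single bond. So two bonds break, one forms, and one carbon-carbon bond changes its order, as does the selenium-oxygen bond.

One molecule goes in and two come out. On the selenium side stands the selenenic acid `C[Se:2][OH:7]`: Se2 has two neighbours there, its methyl group and O7, and O7 carries the former H1. On the carbon side stands the alkene `[CH2:1]=[C:8](C)c1ccccc1`, alpha-methylstyrene. C8 has three neighbours there, namely C1, the second methyl carbon and the phenyl ring, so the phenyl ring stands directly on one end of the double bond. C1 is the methylene end, with the two hydrogens it kept. Five named atoms carry every change in this step: Se2, O7, C8, C1 and H1.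

A bond's progress is the share made of its change in Wiberg bond order from end to end of the path; the energies, electronic, in the gas phase, at B3LYP-D3(BJ)/def2-SVP, count from the minimum at the reactant end of the path. 13.6 kcal/mol is the barrier, -8.1 kcal/mol the reaction energy. The saddle point in numbers: H1-O7 1.36 Å (bond order 0.34), H1-C1 1.27 Å (bond order 0.56) and C8-Se2 2.65 Å (bond order 0.34). At the saddle point the three forming and breaking bonds have come 46% of their way on the mean; its class, 73 steps computed alike, has a median of 46%, with eight of ten from 44% to 48%: this step lies inside that span. Of these steps the half with a reaction energy of -6.7 kcal/mol or under has its saddle points at a median of 46%, the other half at 47%: within a point of each other: in this class the two halves do not part; this step is of the more downhill half. Three classes, computed alike and ordered by their median reaction energies, each with that median and, behind it, the median of how far the bonds have come at its saddle points: a loss of carbon dioxide from a dioxazolone to an isocyanate (the Lossen type), 239 steps: -46.1 kcal/mol, 45%; a transfer of two hydrogens from an amine borane to a carbonyl group, 151 steps: -16.4 kcal/mol, 38%; this step's class, 73 steps: -6.7 kcal/mol, 46%. In this step's class the bonds have come within 2 points of the class's median in eight of ten or more of the steps: so much to allow for on a next step of the class. On the same geometries the more reliable ωB97M-V/def2-TZVP gives this step a barrier of 23.3 kcal/mol.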